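`C/[CH:7]=[N+:4](/C)[O-:8].N#C/[CH:5]=[CH:2]/C#N`

Five atoms make up the ring of the reacting atoms at the saddle point of this step: C7, N4, O8, C2 and C5 in `C/[CH:7]=[N+:4](/C)[O-:8].N#C/[CH:5]=[CH:2]/C#N>>C[C@H:7]1[N:4](C)[O:8][C@H:2](C#N)[C@H:5]1C#N`. As drawn, from left to right, this step is a 1,3-dipolar cycloaddition of a nitrone to an alkene.

The structures show what has to change. In the molecule on the left, C7 carries a methyl group and a double bond to N4. N4 carries a second methyl group and O8, with a formal positive charge on N4 and a formal negative charge on O8. In the molecule on the right, C5 and C2 are joined by a double bond, and each of these two carbons bears one cyano group. Two bonds form: C7-C5 and O8-C2. C7-N4 drops to a single bond, and C5-C2 drops to a single bond. The drawn product has a five-membered ring with nitrogen and oxygen as neighbours, a methyl group on N4, a methyl group on C7, one cyano group on each of C2 and C5, and no formal charges.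

The saddle point and the minima on both sides were optimised at B3LYP-D3(BJ)/def2-SVP, and each other level in this account is a single-point energy on those structures. How high is the barrier on the way to this ring, and what number does each level attach to the same saddle point? What energy does each level give for the whole reaction?

The setting, unless another is named: electronic energy, B3LYP-D3(BJ)/def2-SVP, the gas phase, with a barrier measured from the separated molecules. For the level of the geometry, the calculation finds a 2.9 kcal/mol barrier at B3LYP-D3(BJ)/def2-SVP in the gas phase, in electronic energy, above the separated molecules. The single points on the same structures come next, and the first of them yields an 8.3 kcal/mol barrier at M06-2X/def2-TZVP//B3LYP-D3(BJ)/def2-SVP in the gas phase, in electronic energy, above the separated molecules. The second yields a 5.8 kcal/mol barrier at PBE0-D3(BJ)/def2-TZVP//B3LYP-D3(BJ)/def2-SVP in the gas phase, in electronic energy, above the separated molecules. The third yields a 10.2 kcal/mol barrier at ωB97X-D/def2-TZVP//B3LYP-D3(BJ)/def2-SVP in the gas phase, in electronic energy, above the separated molecules.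

Now the end of the path, where the ring is closed. The level of the geometry assigns the step a reaction energy of -23.1 kcal/mol at B3LYP-D3(BJ)/def2-SVP in the gas phase, in electronic energy, between the separate, relaxed molecules of the two sides. The first single point assigns it a reaction energy of -27.0 kcal/mol at M06-2X/def2-TZVP//B3LYP-D3(BJ)/def2-SVP in the gas phase, in electronic energy, between the separate, relaxed molecules of the two sides. The second assigns it a reaction energy of -25.6 kcal/mol at PBE0-D3(BJ)/def2-TZVP//B3LYP-D3(BJ)/def2-SVP in the gas phase, in electronic energy, between the separate, relaxed molecules of the two sides. The third assigns it a reaction energy of -24.7 kcal/mol at ωB97X-D/def2-TZVP//B3LYP-D3(BJ)/def2-SVP in the gas phase, in electronic energy, between the separate, relaxed molecules of the two sides.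

By how much does each single-point barrier differ from the barrier at the level of the geometry, taken in the same order? In electronic energy in the gas phase, the change from B3LYP-D3(BJ)/def2-SVP to M06-2X/def2-TZVP//B3LYP-D3(BJ)/def2-SVP raises the barrier, counted from the separated molecules, by 5.4 kcal/mol. For the second single point, in electronic energy in the gas phase, the change from B3LYP-D3(BJ)/def2-SVP to PBE0-D3(BJ)/def2-TZVP//B3LYP-D3(BJ)/def2-SVP raises the barrier, counted from the separated molecules, by 2.9 kcal/mol. For the third, in electronic energy in the gas phase, the change from B3LYP-D3(BJ)/def2-SVP to ωB97X-D/def2-TZVP//B3LYP-D3(BJ)/def2-SVP raises the barrier, counted from the separated molecules, by 7.3 kcal/mol.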